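In the alkene `C[C:8](C)=[CH:4]Br` the double bond joins C8, which carries two methyl groups, to C4, which carries a bromine atom and one hydrogen. The two ends of that double bond are therefore unlike. In the peracid `[O:9]=[C:3]([O:5][OH:10])c1ccc(Cl)cc1` a benzene ring holds a chlorine atom at the position opposite C3, and C3 carries the doubly bonded O9 and the singly bonded O5. O5 is joined to O10, and O10 carries H10. The step as drawn is `C[C:8](C)=[CH:4]Br.Clc1ccc([C:3](=[O:9])[O:5][OH:10])cc1>>C[C:8]1(C)[C@H:4](Br)[O:10]1.Clc1ccc([C:3]([OH:9])=[O:5])cc1`. As drawn, from left to right, this step is an epoxidation of an alkene by a peracid (the Prilezhaev reaction).

On the right of the arrow, O10 is bonded to both C8 and C4, the former H10 sits on O9, and C3 carries O5 as its doubly bonded oxygen. The product `C[C:8]1(C)[O:10][C@H:4]1Br` holds a three-membered ring, and the other product `[O:5]=[C:3]([OH:9])c1ccc(Cl)cc1` is a carboxylic acid. Read bond by bond, C8-O10, C4-O10 and H10-O9 form, while O10-H10 and O10-O5 break. C8-C4 drops to a single bond, as does C3-O9, and O5-C3 rises to a double bond. The drawing leaves open where on the path the transition state lies and whether these bonds change together or one after the other.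

Throughout, by bond order is meant the Wiberg bond order in the IAO basis. Barriers are counted from the complex of the two partners; unless something else is named they are given in electronic energy, in the gas phase, at B3LYP-D3(BJ)/def2-SVP.

Where does the transition state lie? The transition state lies at 37% of the stretch of the path in which the bonds change. How do O10 and its neighbours C8, C4, O5 and H10 stand there? 37% into the stretch of the path in which the bonds change, the electronic energy at B3LYP-D3(BJ)/def2-SVP in the gas phase stands at 18.6 kcal/mol above the complex of the two partners; C8-O10 is 2.01 Å long (bond order 0.30), C4-O10 is 2.17 Å long (0.27), H10-O9 is 1.62 Å long (0.16), O10-H10 is 1.01 Å long (0.71), O10-O5 is 1.83 Å long (0.51). How high is that barrier? The calculation gives a barrier of 18.6 kcal/mol in electronic energy above the complex of the two partners at B3LYP-D3(BJ)/def2-SVP in the gas phase. Beside it stands a barrier of 27.4 kcal/mol in electronic energy above the complex of the two partners at ωB97M-V/def2-TZVP//B3LYP-D3(BJ)/def2-SVP in the gas phase. How far have the forming and breaking bonds come by then? The several forming and breaking bonds have made 27% of their change in bond order at the transition state, on average: by that measure (under 40% early, over 60% late) it is early; where it lies on the way, in per cent of the stretch, is another measure.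

Do the bonds at O10 change together or one after the other? Along the path O10-O5 changes before O10-H10, and along the path C8-O10 changes before H10-O9. Along the path H10-O9 and O10-H10 change together. Along the path the bonds change in one stage.

Then the bonds to look at are O10-H10 and H10-O9: 100% into the stretch of the path in which the bonds change, the electronic energy at B3LYP-D3(BJ)/def2-SVP in the gas phase stands at 32.5 kcal/mol below the complex of the two partners; C8-O10 is 1.49 Å long (bond order 0.86), C4-O10 is 1.61 Å long (0.85), H10-O9 is 1.00 Å long (0.70), O10-H10 is 1.62 Å long (0.15), O10-O5 is 2.34 Å long (0.02). At 100% of that stretch the path is not yet at its end: the energy there lies 24.7 kcal/mol above the minimum at the product end of the path. The step has a reaction energy in electronic energy between the minima at the two ends of the path at B3LYP-D3(BJ)/def2-SVP in the gas phase that comes to -57.2 kcal/mol.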